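The groups at the reacting atoms can be read from the labelled reaction: `CCC[C:6](=O)[N:8](C)/[C:1](C)=[N:5]/CC>>CCC[C:6](=O)[N:5](CC)/[C:1](C)=[N:8]/C`. As drawn, from left to right, this step is a 1,3-shift of an acyl group between the two nitrogens of an amidine. C6 is the carbonyl carbon of a butanoyl group: it carries the carbonyl oxygen and a propyl chain, and in the reactant its third neighbour is N8. N8 is a tertiary nitrogen with three single bonds, to C6, to a methyl group and to C1. C1 is the amidine carbon that stands between the two nitrogens; it carries a methyl group, a single bond to N8 and a double bond to N5. N5 carries an ethyl group and, in the reactant, no acyl group. The three atoms N8, C1 and N5 make up the amidine unit, and C6 stands on its N8 end. Neither nitrogen bears a hydrogen, no atom carries a formal charge as drawn, and the reactant is an open chain with no ring in it. Reactant and product are isomers. The propyl chain stays on C6, the methyl group stays on C1, and each nitrogen keeps its own alkyl group. Four bonds change between the labelled atoms. C6-N5 forms and C6-N8 breaks. N8-C1 rises to a double bond, and C1-N5 drops to a single bond. In the product, N5 bears the butanoyl group beside its ethyl group, and N8, with its methyl group, is the doubly bonded nitrogen of the amidine. Geometries from B3LYP-D3(BJ)/def2-SVP; on them electronic energies in the gas phase, barriers from the reactant at its lowest located minimum. 30.3 kcal/mol at B3LYP-D3(BJ)/def2-SVP, 31.7 kcal/mol at ωB97M-V/def2-TZVP: this step's barrier moves by +1.4 kcal/mol between the two. The class's own record, 30 steps computed alike: a median move of +1.5 kcal/mol, eight of ten from +0.6 kcal/mol to +2.7 kcal/mol: this step lies inside that span. In eight of ten or more of these steps the class's median, added to the barrier at B3LYP-D3(BJ)/def2-SVP, gave the barrier at ωB97M-V/def2-TZVP to within 1.2 kcal/mol: on a next step of the class computed alike allow for that much. For this step too the sum came within the allowance: 31.8 kcal/mol, 0.1 kcal/mol from its barrier at ωB97M-V/def2-TZVP.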